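Two new bonds have to be made in `COC(=O)[C:6]#[N+:1][S-:2].CC(C)(C)C(=O)[CH:5]=[CH2:3]>>COC(=O)[C:6]1=[N:1][S:2][CH2:3][C@@H:5]1C(=O)C(C)(C)C`: C6-C5 and S2-C3. No bond is drawn as broken outright. C5-C3 drops to a single bond, and C6-N1, triple on the left, is drawn double on the right. As drawn, from left to right, this step is a 1,3-dipolar cycloaddition of a nitrile sulfide to an alkene. Read off the drawing, the product holds a five-membered ring of C6, N1, S2, C3 and C5, with the ester group on C6 and the ketone group on C5.

The drawing tells what must change and leaves the cost open. What has to be known is where the saddle point between these structures lies, and that question needs a level of theory. The saddle point and the minima on both sides were optimised at B3LYP-D3(BJ)/def2-SVP. Barriers are counted from the separated molecules; unless something else is named they are given in electronic energy, in the gas phase, at B3LYP-D3(BJ)/def2-SVP.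

How high, then, is the saddle point above the two molecules apart? The calculation has a 0.0 kcal/mol barrier in electronic energy above the separated molecules at B3LYP-D3(BJ)/def2-SVP in the gas phase. Can that figure stand alone? A sceptic asks next about the zero. The two partners also form a complex, and from there the step shows an 11.7 kcal/mol barrier in electronic energy above the complex of the two partners at B3LYP-D3(BJ)/def2-SVP in the gas phase. Counted from the complex of the two partners the barrier in electronic energy at B3LYP-D3(BJ)/def2-SVP in the gas phase is 11.7 kcal/mol higher than counted from the separated molecules. The depth of the complex is no sharp number here: in a double-zeta basis close partners borrow each other's basis functions, and that lowers both the complex and the transition state by a few kcal/mol against the separated molecules.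

What about the two ends of the path? The step comes with a reaction energy of -48.9 kcal/mol in electronic energy between the separate, relaxed molecules of the two sides at B3LYP-D3(BJ)/def2-SVP in the gas phase.

All of this belongs to one level. What does another level make of the same structures? Each further level is a single point on the geometries already in hand. Begin with the basis set: B3LYP-D3(BJ)/def2-TZVP differs from the geometry's own level there alone. It assigns the saddle point a 3.0 kcal/mol barrier in electronic energy above the separated molecules at B3LYP-D3(BJ)/def2-TZVP//B3LYP-D3(BJ)/def2-SVP in the gas phase. For the two ends it assigns a reaction energy of -45.6 kcal/mol in electronic energy between the separate, relaxed molecules of the two sides at B3LYP-D3(BJ)/def2-TZVP//B3LYP-D3(BJ)/def2-SVP in the gas phase. How large is the shift? Set against B3LYP-D3(BJ)/def2-SVP, B3LYP-D3(BJ)/def2-TZVP//B3LYP-D3(BJ)/def2-SVP raises the barrier, counted from the separated molecules, by 2.9 kcal/mol, both in electronic energy in the gas phase.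

And with functional and basis set both exchanged? The last level, M06-2X/6-311+G(d,p), assigns the saddle point a 3.9 kcal/mol barrier in electronic energy above the separated molecules at M06-2X/6-311+G(d,p)//B3LYP-D3(BJ)/def2-SVP in the gas phase. For the two ends it assigns a reaction energy of -54.4 kcal/mol in electronic energy between the separate, relaxed molecules of the two sides at M06-2X/6-311+G(d,p)//B3LYP-D3(BJ)/def2-SVP in the gas phase. The same question applies to this level. Set against B3LYP-D3(BJ)/def2-SVP, M06-2X/6-311+G(d,p)//B3LYP-D3(BJ)/def2-SVP raises the barrier, counted from the separated molecules, by 3.9 kcal/mol, both in electronic energy in the gas phase.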